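The reactant `C=C/[C:9]([C-:8]=[NH2+:2])=[CH:3]\C` carries its reacting atoms in a short chain. C9 stands in the middle: it is bonded to a vinyl group, to C8 and, by a drawn double bond, to C3. C3 bears a methyl group and one hydrogen. C8 is drawn with a negative formal charge and a double bond to N2, and N2 holds two hydrogens and the positive formal charge. C8 has two neighbours only, C9 and N2.

The product `C=C[C:9]1=[C:8]([NH2:2])[CH:3]1C` is a ring of three carbons, C3, C8 and C9. The vinyl group is still on C9, the methyl group still on C3, and N2 has become an uncharged amino group on C8. Comparing the two drawings gives the list of changes. The new bond is C3-C8, which forms and closes the ring. C8-N2 drops to a single bond. C8-C9 rises to a double bond. C3-C9 drops to a single bond. All reacting carbons are thus members of the three-membered ring that the transition state already outlines.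

Several things are open. How are these changes spread along the path? Where on the path does the transition state lie? How high is the barrier? What do the C3-C8 distance and the energy look like at the two ends of the stretch in which the bonds change?

Two conventions are needed to follow the path. For the bonds, by bond order is meant the Wiberg bond order in the IAO basis. For the energies, the level is B3LYP-D3(BJ)/def2-SVP in the gas phase and the energies are given in electronic energy, unless something else is named; a barrier is counted from the minimum at the reactant end of the path.

How many stages does the path have? According to the calculation, the path runs in one stage.

The ring-closing contact is the thing to watch in the opening part of the stretch, where C3 and C8 are joined only through C9. The calculation finds that at 26% of the stretch of the path in which the bonds change the electronic energy at B3LYP-D3(BJ)/def2-SVP in the gas phase is 11.4 kcal/mol above the minimum at the reactant end of the path, with C3-C8 at 2.35 Å (bond order 0.22).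

Where does the new bond reach the midpoint of its change? The calculation finds that C3-C8 is half changed at 66% of the stretch of the path in which the bonds change.

Where is the top of the path? In the calculation the transition state comes at 72% of that stretch. As for its character, judged by how far the bond changes have come, the transition state is central.

How high is that top? The calculation gives a barrier in electronic energy above the minimum at the reactant end of the path at B3LYP-D3(BJ)/def2-SVP in the gas phase that comes to 27.1 kcal/mol. On the same geometries the second level gives a barrier in electronic energy above the minimum at the reactant end of the path at ωB97M-V/def2-TZVP//B3LYP-D3(BJ)/def2-SVP in the gas phase that comes to 32.2 kcal/mol.

What remains is the far side of the top, close to the product end, where the question is how the three-membered ring stands. There the calculation shows that at 97% of the stretch of the path in which the bonds change the electronic energy at B3LYP-D3(BJ)/def2-SVP in the gas phase is 4.6 kcal/mol above the minimum at the reactant end of the path, with C3-C8 at 1.60 Å (bond order 0.90).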